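Exam question: for the step `C(=O)(OC(C)C)/[CH:7]=[CH:4]/C(c1ccc(cc1)OCc1ccccc1)=O.[cH:9]1[cH:8]o[cH:1][cH:3]1>>O=C(OC(C)C)[C@@H:7]1[C@H:4]([C@H:8]2[CH:9]=[CH:3][C@@H:1]1O2)C(c1ccc(OCc2ccccc2)cc1)=O`, which bonds change, how far have they changed at the saddle point, and how high is the barrier?

C7-C1 and C4-C8 have to form. No bond has to break outright. C7-C4 falls to a single bond, C1-C3 and C9-C8 drop to single bonds, and C3-C9 rises to a double bond. C7 carries the isopropyl ester group. C4 carries a ketone carbonyl, whose aryl ring holds a benzyloxy group para to it. C1 and C8 are the two furan carbons bonded to the ring oxygen, and in the product that oxygen bridges them. C3 and C9 lie between C1 and C8; each bears one hydrogen, and neither gains a bond to the substrate. In the product C7, C4, C1 and C8 each have four single bonds. The two ends of C7-C4 bear different groups, so the two new bonds stand in different surroundings. Read left to right, the step is a Diels-Alder reaction. Geometries and energies rest on a neural network potential named OrbMol v2. The potential mimics ωB97M-V/def2-TZVPD. Geometries and energies both carry a correction from a small network taught on related steps at the potential's target DFT level.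

Do C7-C1 and C4-C8 have the same length at the saddle point? C7-C1 at the transition state, 2.07 Å, is shorter than C4-C8, 2.12 Å. The optimised product has a C7-C1 distance of 1.56 Å at the path's end and a C4-C8 distance of 1.57 Å at the end of the path.

How far has each bond changed at the saddle point? Charges and Wiberg bond orders are those of GFN2-xTB. The new bonds carry a C7-C1 bond order of 0.39 at the saddle and a C4-C8 bond order of 0.36. The substrate's alkene bond shows a C7-C4 bond order of 1.39. The furan ring carries a C1-C3 bond order of 1.28, a C3-C9 bond order of 1.58 and a C9-C8 bond order of 1.29.

Which partner gives electrons? The furan has given up electron density at the saddle point, and the substrate has taken up electron density at the transition state.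

How large is the barrier? Values are gas-phase electronic energy, measured from the two partners' complex. The step has a barrier of 21.2 kcal/mol. One conformer and arrangement of the partners was followed, and a lower one is not ruled out.

Where does the step end? On the product side stands a reaction energy of -7.8 kcal/mol between the path's two minima.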